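Consider `C/[N+:7]([O-:3])=[CH:2]/c1cccc(Cl)c1.FC(F)(F)[C:9]#[CH:6]>>C[N:7]1[O:3][CH:6]=[C:9](C(F)(F)F)[C@@H:2]1c1cccc(Cl)c1`. On the left, C2 carries a hydrogen and a chlorinated phenyl ring and is doubly bonded to N7. N7 bears a methyl group and a formal positive charge, and it is joined to O3, which has a formal negative charge. The partner is a terminal alkyne: C6 carries a hydrogen, and C9 carries the trifluoromethyl group. As drawn, from left to right, this step is a 1,3-dipolar cycloaddition of a nitrone to an alkyne.

Reading the two sides against each other, two bonds form, C2-C9 and O3-C6. C2-N7 drops to a single bond, and the triple bond C9-C6 becomes a double bond. The product contains a five-membered ring with nitrogen and oxygen as neighbours, and the ring carbon bearing the trifluoromethyl group is bonded to the ring carbon bearing the phenyl ring.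

The drawings stop there. How high is the saddle point between these two sides? And how firmly is that height tied to the method when the geometries are held fixed? One saddle point can be quoted as several numbers, all of them correct, so the convention comes ahead of the value. The level is ωB97M-V/def2-TZVP//B3LYP-D3(BJ)/def2-SVP in the gas phase and the energies are given in electronic energy, unless something else is named; a barrier is counted from the separated molecules. On that footing, the step has a barrier of 9.1 kcal/mol in electronic energy above the separated molecules at ωB97M-V/def2-TZVP//B3LYP-D3(BJ)/def2-SVP in the gas phase.

Now the geometries stay as they are and the method is exchanged. On the geometries optimised at B3LYP-D3(BJ)/def2-SVP, the saddle point's and those of the minima on both sides, the barrier in electronic energy above the separated molecules in the gas phase comes to 4.8 kcal/mol at B3LYP-D3(BJ)/def2-SVP, 10.3 kcal/mol at B3LYP-D3(BJ)/def2-TZVP, 3.7 kcal/mol at PBE0-D3(BJ)/def2-SVP and 9.1 kcal/mol at ωB97M-V/def2-TZVP. How large is each shift against the level at which the geometries were optimised? With the functional kept, going from B3LYP-D3(BJ)/def2-SVP to B3LYP-D3(BJ)/def2-TZVP//B3LYP-D3(BJ)/def2-SVP, in electronic energy in the gas phase, raises the barrier, counted from the separated molecules, by 5.5 kcal/mol. With the basis set kept, going from B3LYP-D3(BJ)/def2-SVP to PBE0-D3(BJ)/def2-SVP//B3LYP-D3(BJ)/def2-SVP, in electronic energy in the gas phase, lowers the barrier, counted from the separated molecules, by 1.1 kcal/mol.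

Where does the step lead? The path shows a -43.4 kcal/mol reaction energy in electronic energy between the minima at the two ends of the path at B3LYP-D3(BJ)/def2-SVP in the gas phase. The step ends with a -47.4 kcal/mol reaction energy in electronic energy between the minima at the two ends of the path at ωB97M-V/def2-TZVP//B3LYP-D3(BJ)/def2-SVP in the gas phase.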